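We begin at the reactant end of the path, with the whole reaction on the board: `N#Cc1c[nH:5][c:6](=[O:1])cn1.[OH2:8]>>N#Cc1c[n:5][c:6]([OH:1])cn1.[OH2:8]`. On the left stand two species. The ring `N#Cc1c[nH:5][c:6](=[O:1])cn1` has six members, four carbons and two nitrogens. N5 carries H5, its neighbour C6 carries O1 as a carbonyl oxygen, and a cyano group stands on one of the ring carbons. The other species, `[OH2:8]`, is a single water molecule, and its O8 carries H8. On the right we read `N#Cc1c[n:5][c:6]([OH:1])cn1` and `[OH2:8]`: N5 carries no hydrogen, O1 carries the former H8, and O8 carries the former H5.

As drawn, from left to right, this step is a tautomerisation by a 1,3-proton shift over one relay molecule.

Reading the two sides against each other, we see two bonds form, H5-O8 and O1-H8, and two break, H5-N5 and O8-H8. Each hydrogen passes between two heavy atoms: H5 from N5 to O8, H8 from O8 to O1. So the water molecule takes one hydrogen and hands on another. C6-O1 drops to a single bond. The drawing gives us the atoms, and it leaves open where the transition state falls and how these bonds move relative to one another.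

Our conventions go up in the corner of the board. By bond order is meant the Wiberg bond order in the IAO basis, by charge the IAO charge. The setting, unless another is named: electronic energy, B3LYP-D3(BJ)/ma-def2-SVP (with p functions on hydrogen), a conductor-like polarizable continuum model of water, with a barrier measured from the complex of the two partners; the geometries were optimised in that medium too.

Look at H5 and H8, and at the four bonds that run to them: once 2% of the stretch of the path in which the bonds change lies behind, the electronic energy at B3LYP-D3(BJ)/ma-def2-SVP (with p functions on hydrogen) in a conductor-like polarizable continuum model of water has come to 1.2 kcal/mol above the complex of the two partners; H5-O8 measures 1.72 Å (bond order 0.11), O1-H8 measures 1.75 Å (0.11), H5-N5 measures 1.04 Å (0.76), O8-H8 measures 0.99 Å (0.76).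

Where does the transition state lie? 50% of the stretch of the path in which the bonds change lies before the transition state. The climb to that point comes out as a 13.8 kcal/mol barrier in electronic energy above the complex of the two partners at B3LYP-D3(BJ)/ma-def2-SVP (with p functions on hydrogen) in a conductor-like polarizable continuum model of water. Beside it, the calculation places a 15.0 kcal/mol barrier in electronic energy above the complex of the two partners at ωB97M-V/def2-TZVP//B3LYP-D3(BJ)/ma-def2-SVP (with p functions on hydrogen) in a conductor-like polarizable continuum model of water.

How far have the four bonds come there? Early or late is judged here by the bond orders: on average the four forming and breaking bonds have come 48% of their way at the transition state (early under 40%, late over 60%), which makes it central; the place on the way, in per cent of the stretch, is a second measure. Which of the two new bonds has come further there? At the transition state, H5-O8 is further along than O1-H8.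

And do the bonds change together or one after the other? Along the path H5-O8 and H5-N5 change together, and along the path O1-H8 and O8-H8 change together. The path has a single stage.

Where does each bond reach the midpoint of its change? H5-O8 reaches half of its change at 44% of the stretch of the path in which the bonds change, and H5-N5 reaches half of its change at 45% of that stretch. O1-H8 reaches half of its change at 57% of that stretch, and O8-H8 reaches half of its change at 58% of that stretch.

Now we turn to N5 and O1, the two ends of the relay: once 95% of the stretch of the path in which the bonds change lies behind, the electronic energy at B3LYP-D3(BJ)/ma-def2-SVP (with p functions on hydrogen) in a conductor-like polarizable continuum model of water has come to 5.1 kcal/mol above the complex of the two partners; H5-O8 measures 0.99 Å (bond order 0.74), O1-H8 measures 1.01 Å (0.68), H5-N5 measures 1.79 Å (0.13), O8-H8 measures 1.61 Å (0.17).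

The calculation finds a reaction energy that comes to 4.0 kcal/mol in electronic energy between the minima at the two ends of the path at B3LYP-D3(BJ)/ma-def2-SVP (with p functions on hydrogen) in a conductor-like polarizable continuum model of water.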